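`O=[C:2]([CH:3]=[N+:8]=[N-:5])[CH2:9]C(F)F`

C9-C3 forms, C9-C2 breaks and C3-N8 breaks in the step drawn here: `O=[C:2]([CH:3]=[N+:8]=[N-:5])[CH2:9]C(F)F>>[N:5]#[N:8].O=[C:2]=[CH:3][CH2:9]C(F)F`. The step drawn here, read from left to right, is a Wolff rearrangement. The left side is a single molecule, `[N-:5]=[N+:8]=[CH:3][C:2](=O)[CH2:9]C(F)F`, a diazoketone. C2 is its carbonyl carbon and C3 its diazo carbon, which bears one hydrogen. N8 carries a positive formal charge and N5 a negative one. C9 is a methylene carbon that bears the difluoromethyl group, and this end of the chain is attached to C2 on the left side and to C3 on the right. The right side is two molecules. One is `[N:5]#[N:8]`, dinitrogen, built from N8 and N5, with N8-N5 drawn double in the reactant and triple here, and with both formal charges gone. The other is `O=[C:2]=[CH:3][CH2:9]C(F)F`, a ketene, in which C2-C3 rises to a double bond and C2 stands between two double bonds, one to oxygen and one to C3.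

A reaction energy here is the product side's energy less the reactant side's, taken between the separate, relaxed molecules of the two sides; in this class one molecule becomes two; a single level serves throughout, B3LYP-D3(BJ)/def2-SVP in the gas phase, for geometries and harmonic frequencies too; each species counts as an ideal gas at 1 atm, 298.15 K. The correction of this step is -12.2 kcal/mol: its reaction energy is -22.7 kcal/mol in electronic energy and -34.9 kcal/mol in free energy. One molecule ends as two, so vibration has turned into free motion: the entropy term alone comes to -10.4 kcal/mol; the remaining -1.8 kcal/mol of the correction comes from zero-point energy and thermal enthalpy. Over all 8,144 computed steps in which one molecule becomes two, whatever their class, none larger than 24 non-hydrogen atoms, the median of the corrections is -15.1 kcal/mol and four in five fall between -17.1 kcal/mol and -13.3 kcal/mol; for a step whose class is not counted, that gives: electronic reaction energy less 15.1 kcal/mol, margin 2.0 kcal/mol. That margin comes from the steps counted, most of which lose a small molecule, and does not hold for every class: many steps that split a molecule take off about 18 kcal/mol. -12.7 kcal/mol is the median correction of 110 counted steps of this one class; four in five of them lie from -13.3 kcal/mol to -12.1 kcal/mol; the step told here stands inside that range. The class's rule gives a further step's reaction energy in free energy as its electronic reaction energy less 12.7 kcal/mol, give or take 0.6 kcal/mol (how far that range reaches from its median); such a margin covers the correction alone and says nothing of how accurate either reaction energy is. For this step the coarser estimate is -37.8 kcal/mol, the computed value -34.9 kcal/mol: 2.9 kcal/mol away, outside the coarser rule's margin of 2.0 kcal/mol. With the class's median instead, -22.7 kcal/mol less 12.7 kcal/mol makes -35.4 kcal/mol, 0.5 kcal/mol away from the computed -34.9 kcal/mol, inside the class's margin of 0.6 kcal/mol; here the class's rule comes nearer. This step's electronic reaction energy is better taken from ωB97M-V/def2-TZVP, which on the same geometries gives -33.7 kcal/mol.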